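Notes to self, starting with the groups at the reacting atoms as drawn. The left side is `C[C:6]1=[C:5](C)[C@H:4](c2ccoc2)[C:7]1=O`: C4 carries one hydrogen and a furan ring, joined through a ring carbon that has no bond to the furan oxygen; C5 and C6 each carry a methyl group; C7 is the carbonyl carbon, bonded to C4 and C6. The right side is `C[C:6](/[C:5](C)=[CH:4]/c1ccoc1)=[C:7]=O`: an open chain with a methyl group on C6, a methyl group on C5, and the furan ring and one hydrogen on C4.

The step drawn here, read from left to right, is an electrocyclic ring opening of a cyclobutenone to a vinylketene.

The molecule on the left holds a four-membered carbon ring beside the furan; the molecule on the right holds the furan as its one ring. C7-C4 breaks, and it is the one sigma bond gone. C7-C6 rises to a double bond, which gives C7 two double bonds, one to C6 and one to its oxygen. C5-C4 rises to a double bond, and C6-C5 drops to a single bond. C4 is a stereocentre on the left, with four different groups, and an alkene carbon on the right. Across C5-C4 the drawing is trans: the furan ring on C4 and C6 on C5 stand on opposite sides.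

One set of geometries, optimised at B3LYP-D3(BJ)/def2-SVP, serves both levels; all energies are electronic energies in the gas phase; each reaction energy is taken between the minima at the two ends of the path. This step's reaction energy reads 3.1 kcal/mol at B3LYP-D3(BJ)/def2-SVP and 1.2 kcal/mol at B3LYP-D3(BJ)/def2-TZVP; the shift is -1.9 kcal/mol. Within the class, over 127 counted steps, the median shift is -1.7 kcal/mol and eight of ten fall between -2.2 kcal/mol and -1.0 kcal/mol; among those counted, this step lies inside that span. For a further step in this class, the estimate of the reaction energy at B3LYP-D3(BJ)/def2-TZVP is the value at B3LYP-D3(BJ)/def2-SVP less 1.7 kcal/mol, allowing 0.7 kcal/mol, as far as that span reaches from the median; the margin tells how well the one level can stand in for the other in this class, not how accurate either is. On this step: 3.1 kcal/mol less 1.7 kcal/mol gives 1.4 kcal/mol; the value computed at B3LYP-D3(BJ)/def2-TZVP is 1.2 kcal/mol; the two values lie 0.2 kcal/mol apart, inside the margin.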